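Bonds to track in `C[Si:6](C)(C)[N:5](c1ccc(F)cc1)[CH:9]=[O:8]>>C[Si:6](C)(C)[O:8]/[CH:9]=[N:5]/c1ccc(F)cc1`: Si6-O8 has to form and Si6-N5 has to break. The step drawn here, read from left to right, is a 1,3-shift of a silyl group from nitrogen to oxygen.

Reactant first. It is a formamide: C9 carries one hydrogen, a double bond to O8 and a single bond to N5. N5 has three different partners: C9, Si6 and a carbon of a phenyl ring. That ring has a fluorine at the para position. Si6 carries three methyl groups, and its fourth bond is the one to N5. O8 has C9 as its one partner. The molecule is neutral, with no formal charges anywhere.

Now the product, a silyl imidate and an isomer of the reactant. Si6 still has its three methyl groups, and O8 is now its fourth partner. O8 stands between Si6 and C9. C9 still has its hydrogen. N5 keeps the fluorinated phenyl ring and has C9 as its one other neighbour, joined to it by a double bond. This molecule is neutral as well.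

Bookkeeping for the step. Si6-O8 is the new bond, and Si6-N5 is lost. N5-C9 rises to a double bond. C9-O8 drops to a single bond. That makes four bonds on the list, all among the four atoms Si6, N5, C9 and O8. One bond forms, one breaks, and the other two remain as connections with a changed order.

Seen along the chain N5-C9-O8, Si6 starts on one end and finishes on the other, and the chain itself stays intact. What sits on the reacting atoms, as drawn: three methyl groups on Si6, the fluorinated phenyl ring on N5, a lone hydrogen on C9, and nothing beyond the chain and Si6 on O8. All of these groups stay where they are on both sides of the arrow.

Questions for the path: how long are Si6-O8 and Si6-N5 at the saddle point, and how far have the bonds come there?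

At B3LYP-D3(BJ)/def2-SVP in the gas phase: electronic energies, counted from the minimum at the reactant end of the path; a bond's progress is the share made of its change in Wiberg bond order between the path's two ends. The barrier comes to 20.3 kcal/mol, the reaction energy to +2.5 kcal/mol. The saddle point has Si6-O8 at 2.04 Å (bond order 0.38) and Si6-N5 at 2.09 Å (bond order 0.43). On the mean the two forming and breaking bonds have come 48% of their way at the saddle point; the 46 steps of its class computed alike show a median of 51%, eight of ten between 48% and 55%: this step lies at the lower edge of that span, within a point of its end. Up to a reaction energy of +9.2 kcal/mol, their median, these steps make up the less uphill half, with saddle points at a median of 49%; the other half at 53%: in this class the bonds have come less far at the saddle points of the less uphill steps; this step is of the less uphill half. Three classes, computed alike and ordered by their median reaction energies, each with that median and, behind it, the median of how far the bonds have come at its saddle points: 205 steps of the kind a 1,3-dipolar cycloaddition of a nitrile sulfide to an alkyne: -75.4 kcal/mol, 18%; 174 steps of the kind a 6 pi electrocyclic ring closure: -22.7 kcal/mol, 40%; this step's own class, 46 steps: +9.2 kcal/mol, 51%. A next step of this step's class has 4 points to allow for around the class's median: eight of ten or more of its steps keep within that; less far the less uphill that next step is.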